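On seeing `CN(C)NN(C)O` beside `CN(C)N(C)NO`, the forecaster thought of two groups that change places across one bond. The labelled reaction is `C[N:2]([OH:8])[NH:7][N:6](C)C>>C[N:2]([NH:7][OH:8])[N:6](C)C`. The hydroxyl group stands on N2 in the reactant and on N7 in the product. The dimethylamino group, whose nitrogen is N6, stands on N7 in the reactant and on N2 in the product. The central link between N2 and N7 is drawn single on both sides. Two bonds break and two bonds form, and the reacting atoms N2, N6, N7 and O8 make up a ring of four atoms at the transition state.

The forecaster pictured both migrating groups bridging the central nitrogen-nitrogen bond in that ring. It reasoned that such an exchange would be demanding in orbital terms, since the two groups would have to slide past each other over the same bond. The forecaster thought that the lone pairs on the hydroxyl oxygen and on the dimethylamino nitrogen could help by donating into the antibonding orbitals of the breaking bonds. It reasoned that both migrating groups would be electronegative and poor at bridging, so the barrier was expected to be high. The forecaster argued that reactant and product should lie close in energy, since each was thought to hold the same count of nitrogen-oxygen and nitrogen-nitrogen bonds. From this the forecaster inferred that the transition state would lie in the middle of the path. The breaking bond from N2 to the oxygen was expected to be stretched to about the midpoint of its rupture. The forecaster guessed that the new bond from N2 to N6 would be somewhat longer than that, since it thought nitrogen the larger atom and the bridge the looser one.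

The geometry comes before the energy. The optimised reactant has N2-O8 at 1.42 Å at the reactant end of the path and N6-N7 at 1.41 Å. At the saddle point the hydroxyl oxygen is found with N2-O8 at 2.12 Å at the transition state. The forecast of 1.90 Å for N2-O8 came out 0.22 Å too short. The oxygen's other contact in the ring is N7-O8 at 2.07 Å. The dimethylamino nitrogen sits between its two partners, with N6-N7 at 1.71 Å and N2-N6 at 1.73 Å. For this nitrogen-nitrogen distance, the forecast of 2.00 Å for N2-N6 came out 0.27 Å too long.

How far has each bond come at this point? A convention is needed here: by bond order is meant the Wiberg bond order in the IAO basis, by charge the IAO charge, at B3LYP-D3(BJ)/def2-SVP. Among the two bonds to oxygen, N2-O8 stands at 80% of its change in bond order at the transition state, while N7-O8 stands at 26% of its change in bond order. Among the two bonds to N6, N2-N6 stands at 59% of its change in bond order, and N6-N7 stands at 41% of its change in bond order. On average the four forming and breaking bonds stand at 52% of their change in bond order. As to the place of the saddle point on the path, the blind forecast that the transition state would be central holds: the saddle point is central.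

The oxygen also carries a charge that can be followed: the calculation assigns -0.46 e on O8 at the reactant end of the path and -0.75 e on O8 at the transition state.

What remains is the height of the saddle point. For the energies, barriers are counted from the minimum at the reactant end of the path; unless something else is named they are given in electronic energy, in the gas phase, at ωB97M-V/def2-TZVP//B3LYP-D3(BJ)/def2-SVP. Between the two isomers the calculation finds a reaction energy in electronic energy between the minima at the two ends of the path at ωB97M-V/def2-TZVP//B3LYP-D3(BJ)/def2-SVP in the gas phase that comes to 2.4 kcal/mol. The exchange of the two groups has to pass over an 86.3 kcal/mol barrier in electronic energy above the minimum at the reactant end of the path at ωB97M-V/def2-TZVP//B3LYP-D3(BJ)/def2-SVP in the gas phase. The blind forecast of 46.0 kcal/mol for the barrier in electronic energy above the minimum at the reactant end of the path at ωB97M-V/def2-TZVP//B3LYP-D3(BJ)/def2-SVP in the gas phase came out 40.3 kcal/mol too low.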